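`CCOC(=O)/[CH:9]=[CH:8]/[O:1][CH2:6][C:3]#[CH:4]>>CCOC(=O)[C@H:9]([CH:4]=[C:3]=[CH2:6])[CH:8]=[O:1]`

`O=[N+]([O-])c1ccc(/[CH:9]=[CH:8]/[O:1][CH2:6][C:3]#[CH:4])cc1>>O=[N+]([O-])c1ccc([C@H:9]([CH:4]=[C:3]=[CH2:6])[CH:8]=[O:1])cc1`

The two reactions drawn here belong to one class: read from left to right, each is a propargyl Claisen-type [3,3]-sigmatropic rearrangement to an allene.

The single change between the two structures is the group on C9: the ethoxycarbonyl member has an ethyl ester there, and the 4-nitrophenyl member has a benzene ring with a nitro group on the ring carbon opposite the point of attachment. The rest of the two reactants is identical. Each is an ether whose oxygen, O1, is bonded to the alkene carbon C8 and to the methylene carbon C6. C8 is double-bonded to C9, with O1 and the changed group on opposite sides of that double bond. C6 is bonded to C3, and C3 is triple-bonded to C4, the terminal carbon, which carries one hydrogen.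

In both reactions, C9-C4 forms and O1-C6 breaks. C8-O1 rises to a double bond, C9-C8 drops to a single bond, C6-C3 rises to a double bond, and C3-C4 drops from triple to double. The changed group sits directly on C9, an atom that gains a bond. In the 4-nitrophenyl member, the nitro group itself stands further off, across the ring.

Each product is an aldehyde, with C8 and O1 as its carbonyl. C9 carries a hydrogen, the aldehyde carbon C8, the changed group and C4, which is one end of the allene C4, C3, C6. C6 is its methylene end.

Electronic energy and the level B3LYP-D3(BJ)/def2-SVP hold for every barrier here; each structure is the one optimised in the gas phase, and the solvent model is laid on it by a single point; either member's barrier starts from the reactant at its lowest located minimum; gaps of 1.0 kcal/mol or less are left uncalled.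

The ethoxycarbonyl member comes to a barrier of 30.2 kcal/mol in the gas phase, the 4-nitrophenyl member to one of 27.6 kcal/mol, a gap of 2.6 kcal/mol with the 4-nitrophenyl member as the lower.

In a conductor-like polarizable continuum model of toluene, the ethoxycarbonyl member has a barrier of 30.4 kcal/mol and the 4-nitrophenyl member one of 28.1 kcal/mol: the two lie 2.3 kcal/mol apart, and the 4-nitrophenyl member has the lower barrier.

Between the gas phase and the conductor-like model of toluene the two barriers move by +0.2 kcal/mol (the ethoxycarbonyl member) and +0.5 kcal/mol (the 4-nitrophenyl member); the gap between the two, counted as the 4-nitrophenyl member's barrier less the ethoxycarbonyl member's, changes from -2.6 kcal/mol to -2.3 kcal/mol, by 0.3 kcal/mol.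

Across 79 counted pairs of 54 reactions in this class, the median size of a barrier's move is 0.3 kcal/mol, that of a gap's move 0.2 kcal/mol; 0.3 kcal/mol or less holds for eight of ten gaps; where the gap is called in the gas phase, in 64 pairs, the order holds in the conductor-like model of toluene in 64, turns in none and is too close to call in none; the count holds this pair too.

For a further pair of this class, the estimate of the gap in the conductor-like model of toluene is the gap in the gas phase, to within 0.3 kcal/mol in eight cases of ten; a single barrier moves further, though by less than twice as much: 0.3 kcal/mol in the median against 0.2 kcal/mol; the 0.3 kcal/mol comes from the spread of the gaps' moves and holds nothing of the error of the continuum model.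

This pair's gap moves by 0.3 kcal/mol, within the 0.3 kcal/mol that eight of ten keep; the pair's order holds: the 4-nitrophenyl member has the lower barrier in the gas phase and in the conductor-like model of toluene.

How often such an estimate holds was counted on some computed cases of the class; for further cases it may hold less often.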